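Notes to self on one step: `COc1ccc(-c2cc(-c3ccc(S(C)(=O)=O)cc3)cn[c:4]2[O-:6])cn1.[CH3:3][Br:1]>>COc1ccc(-c2cc(-c3ccc(S(C)(=O)=O)cc3)cn[c:4]2[O:6][CH3:3])cn1.[Br-:1]`. Reading the drawing: O6 carries the negative charge and sits on C4, a carbon of a six-membered ring with one nitrogen. C4 has that ring nitrogen on one side; on the other side is the ring carbon bearing a second pyridine ring, which has a methoxy group. Further round the first ring hangs a phenyl ring with a methylsulfonyl group. C3 is a methyl carbon: three hydrogens, Br1 and nothing else.

What happens here is a halide displacement at carbon by an aryloxide.

Two bonds are at stake: O6-C3 forms and C3-Br1 breaks. On the right of the drawing the organic product is neutral and the negative charge sits on bromide. Open questions: how long are these two bonds at the saddle point, how are the three atoms arranged there, and how large is the barrier?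

For the bromomethane, the calculation gives C3-Br1 at 1.96 Å at the path's reactant end. Now the two reacting bonds side by side: the computed structure has O6-C3 at 2.00 Å and C3-Br1 at 2.40 Å in the transition state. The three atoms span an angle O6-C3-Br1 of 176° in the transition structure. For the new bond, the computed geometry has O6-C3 of length 1.46 Å at the path's end.

Terms for the next numbers: GFN2-xTB yielded charges and Wiberg bond orders. How far have the two bonds changed at the transition state? The computed structure carries O6-C3 with a bond order of 0.33 at the saddle point and C3-Br1 with a bond order of 0.57. And the ring carbon's bond to the oxygen? The same structure has C4-O6 with a bond order of 1.41. Which partner gives electrons? The substrate has given up charge at the saddle point, and the bromomethane has taken up charge at the saddle point.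

Now the height.

Behind both energies and geometries stands a neural network potential named OrbMol v2.

One note for the energy: the measure is gas-phase free energy (298 K and 1 atm, low modes after Grimme), from the partners' complex, where nothing else is named. The step comes out with a barrier of 16.8 kcal/mol. One initial conformer underlies the barrier. The potential was trained to match ωB97M-V in def2-TZVPD.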